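I start with the frontier orbitals of the two molecules: partner A is `CC(=O)[C:3](=[S+:8][O-:4])C(C)=O`, which bears C3, O4 and S8, and partner B is `C[C:7]#[C:2]Br`, which bears C2 and C7. The calculation has the HOMO of partner A at -7.4 eV at B3LYP-D3(BJ)/def2-SVP and the LUMO of partner A at -3.8 eV at B3LYP-D3(BJ)/def2-SVP. Beside them stand the HOMO of partner B at -6.9 eV at B3LYP-D3(BJ)/def2-SVP and the LUMO of partner B at 0.3 eV at B3LYP-D3(BJ)/def2-SVP.

Now the drawing: `CC(=O)[C:3](C(C)=O)=[S+:8][O-:4].C[C:7]#[C:2]Br>>CC(=O)[C:3]1(C(C)=O)[S:8][O:4][C:7](C)=[C:2]1Br`. The step drawn here, read from left to right, is a 1,3-dipolar cycloaddition of a sulfine (a thiocarbonyl oxide) to an alkyne.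

C3 carries two acetyl groups and is double-bonded to S8, which carries O4. S8 has the formal plus charge and O4 the formal minus. In partner B, the triple bond C2-C7 has bromine on C2 and a methyl group on C7. Two bonds must form, C3-C2 and O4-C7, and they close a five-membered ring of C3, S8, O4, C7 and C2. C3-S8 drops to a single bond, and C2-C7 ends as a double bond. C3 keeps both acetyl groups in the product.

That leaves plain questions. Which partner gives electrons? How far have the bonds come at the saddle point? Does the step run in one go? How high is the climb, and where does it end?

Take the electrons. Pairing the orbitals across the two molecules, the gap from the HOMO of partner A to the LUMO of partner B at B3LYP-D3(BJ)/def2-SVP, 7.7 eV, is larger than the gap from the HOMO of partner B to the LUMO of partner A at B3LYP-D3(BJ)/def2-SVP, 3.1 eV. Here bond orders are Wiberg bond orders in the IAO basis and charges are IAO charges, at B3LYP-D3(BJ)/def2-SVP. In the saddle point itself, partner B has given up 0.09 e of charge at the transition state, and partner A has taken up 0.09 e of charge at the transition state.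

Next, the geometry. The optimised saddle point has 2.46 Å for C3-C2 and 2.03 Å for O4-C7 at the transition state. For scale, the path ends with a C3-C2 distance of 1.51 Å at the product end of the path and an O4-C7 distance of 1.36 Å.

How far has each bond come in electronic terms? C3-C2 stands at 23% of its change in bond order at the transition state, and O4-C7 stands at 31% of its change in bond order. The old framework shows C3-S8 with a bond order of 1.30, C2-C7 with a bond order of 2.35 and S8-O4 with a bond order of 1.16. The step has a synchronicity of 0.86 at the transition state, and the path runs in one stage.

Where on the way from reactants to product does this point lie? On average the two forming bonds stand at 27% of their change in bond order at the transition state, and this is an early transition state.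

Now the cost. Unless something else is named, an energy here is an electronic energy at ωB97M-V/def2-TZVP on geometries from B3LYP-D3(BJ)/def2-SVP in the gas phase and a barrier is counted from the separated molecules. The calculation gives a barrier of 22.5 kcal/mol above the separated molecules, in electronic energy at ωB97M-V/def2-TZVP//B3LYP-D3(BJ)/def2-SVP in the gas phase.

The step ends with a reaction energy of -57.5 kcal/mol between the separate, relaxed molecules of the two sides, in electronic energy at ωB97M-V/def2-TZVP//B3LYP-D3(BJ)/def2-SVP in the gas phase.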